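The forecaster had the two drawn structures, the list of bonds that change, and the name of the method. It had no energy, no distance and no geometry from any calculation.

The starting material is `CC(C)(C)[C:5]12O[N:8]1[C:2](C)=[CH:3]2`. C5 carries the tert-butyl group and sits at the junction of two small rings. One is a three-membered ring of C5, the oxygen and N8. The other is a four-membered ring of C5, N8, C2 and C3, with a double bond drawn between C2 and C3 and a methyl group on C2. The product is `CC(C)(C)[c:5]1o[n:8][c:2](C)[cH:3]1`, a single five-membered ring in which the oxygen and N8 are still joined. To get from one drawing to the other, C5-N8 breaks and the double bonds shift around the remaining ring.

The forecaster reasoned that opening two fused small rings would release a great deal of energy. It reasoned that the new ring would add stabilisation of its own. The step should therefore run steeply towards the product, in the forecaster's view. From that it concluded that the transition state should look like the starting material, with the breaking bond stretched only some way beyond a normal single bond. The forecaster thought that the tert-butyl group would support the partial positive or radical character expected on C5 as the bond lengthens. It also assumed that a three-membered ring could open with hardly any reorganisation of the rest of the skeleton, so it expected a low barrier.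

Now to the optimised structures, beginning with the bond that has to go. The starting geometry has C5-N8 at 1.45 Å at the reactant end of the path, and the saddle point has C5-N8 at 1.91 Å at the transition state. On that distance, the forecast of 1.95 Å for C5-N8 came out 0.04 Å too long, which counts as a hit.

How far the electrons have moved at that point is a separate question from the distance. For what comes next, charges are IAO charges and bond orders are Wiberg bond orders in the IAO basis, at B3LYP-D3(BJ)/def2-SVP. The saddle point shows C5-N8 with a bond order of 0.39 at the transition state, and C5-N8 has made 69% of its change in bond order. The ring bonds beside it stand at C5-C3 with a bond order of 0.99, C2-C3 with a bond order of 1.64 and C2-N8 with a bond order of 1.15. The charges at the two ends of the breaking bond can be followed as well. The carbon starts as C5 with a charge of 0.32 e at the reactant end of the path and arrives as C5 with a charge of 0.44 e at the transition state. The nitrogen starts as N8 with a charge of -0.17 e at the reactant end of the path and arrives as N8 with a charge of -0.30 e at the transition state. According to the calculation, the path runs in one stage. As to where the saddle point lies along that path, the blind forecast that the transition state would be early does not hold: the saddle point is late.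

That leaves the energies, and a word on how they are counted: energies are given in electronic energy at ωB97M-V/def2-TZVP//B3LYP-D3(BJ)/def2-SVP in the gas phase, unless something else is named, and a barrier is counted from the minimum at the reactant end of the path. From ring-fused starting material to five-membered product the calculation finds a reaction energy of -67.3 kcal/mol in electronic energy between the minima at the two ends of the path at ωB97M-V/def2-TZVP//B3LYP-D3(BJ)/def2-SVP in the gas phase. For the climb to the saddle point, the barrier in electronic energy above the minimum at the reactant end of the path in the gas phase, always with the saddle point and the minima on both sides as optimised at B3LYP-D3(BJ)/def2-SVP, comes to 23.9 kcal/mol at B3LYP-D3(BJ)/def2-SVP, 26.5 kcal/mol at M06-2X/def2-TZVP and 24.9 kcal/mol at ωB97M-V/def2-TZVP. The blind forecast of 12.0 kcal/mol for the barrier in electronic energy above the minimum at the reactant end of the path at ωB97M-V/def2-TZVP//B3LYP-D3(BJ)/def2-SVP in the gas phase came out 12.9 kcal/mol too low.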